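The two partners can be read directly from their drawn structures. The azide `C=CC[N:7]=[N+:4]=[N-:9]` has three nitrogens in a row: N7 carries the allyl group, N4 stands in the middle with a formal positive charge, and N9 is the terminal nitrogen with a formal negative charge. The second partner, `O=[N+]([O-])[C:2]1=[CH:1]CCC1`, is a five-membered carbocycle with one ring double bond, C1-C2. C2 carries the nitro group and a ring methylene; C1 carries one hydrogen and the other ring methylene. The two ends of the double bond are thus different, and so are the two ends of the azide.

Each end of the azide can meet either carbon, and the fork has two branches. In the reaction `C=CC[N:7]=[N+:4]=[N-:9].O=[N+]([O-])[C:2]1=[CH:1]CCC1>>C=CC[N:7]1[N:4]=[N:9][C@H:1]2CCC[C@@:2]12[N+](=O)[O-]`, N7-C2 and N9-C1 form; the product is `C=CCN1N=N[C@H]2CCC[C@]21[N+](=O)[O-]`, with the nitro-bearing carbon bonded to the nitrogen that carries the allyl group. This branch is named the nitro-bearing carbon at substituted nitrogen path. In the reaction `C=CC[N:7]=[N+:4]=[N-:9].O=[N+]([O-])[C:2]1=[CH:1]CCC1>>C=CC[N:7]1[N:4]=[N:9][C@@:2]2([N+](=O)[O-])CCC[C@@H:1]12`, N7-C1 and N9-C2 form; the product is `C=CC[N:7]1[N:4]=[N:9][C@@:2]2([N+](=O)[O-])CCC[C@@H:1]12`, with the nitro-bearing carbon bonded to the terminal nitrogen. This branch is named the nitro-bearing carbon at terminal nitrogen path. Two bonds form on each branch, and C1-C2 and N4-N7 drop to single bonds on both. Each product holds a new five-membered ring of three nitrogens together with C1 and C2, and this ring shares the C1-C2 bond with the original carbocycle.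

From the structures alone, the forecaster reasoned that the filled orbital of the azide would interact with the empty orbital of the nitroalkene. It reasoned that the empty orbital would be concentrated on C1, and it mistook the terminal N9 for the nucleophilic end, which in an azide is the substituted nitrogen, here N7. From that mistaken premise, the forecaster judged that N9 meeting C1 would be the electronically matched pairing and that the reverse orientation would be mismatched. The forecaster argued that the N7-C2 bond would bring two substituted centres together and that this would moderate the electronic preference. The forecaster expected that the nitro-bearing carbon at substituted nitrogen path would have the lower barrier and that a definite margin would separate the two paths.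

What follows is electronic energy at ωB97M-V/def2-TZVP on geometries from B3LYP-D3(BJ)/def2-SVP in the gas phase wherever nothing else is named, with each barrier counted from the separated molecules. The blind forecast that the nitro-bearing carbon at substituted nitrogen path would have the lower barrier does not hold: the barrier in electronic energy above the separated molecules at ωB97M-V/def2-TZVP//B3LYP-D3(BJ)/def2-SVP in the gas phase on the nitro-bearing carbon at terminal nitrogen path, 13.5 kcal/mol, is lower than that on the nitro-bearing carbon at substituted nitrogen path, 16.6 kcal/mol. The nitro-bearing carbon at terminal nitrogen path is favoured over the nitro-bearing carbon at substituted nitrogen path, of the paths computed. In the calculation, the barrier in electronic energy above the separated molecules at ωB97M-V/def2-TZVP//B3LYP-D3(BJ)/def2-SVP in the gas phase of the nitro-bearing carbon at substituted nitrogen path lies 3.1 kcal/mol above that of the nitro-bearing carbon at terminal nitrogen path. As for the size of the gap, the blind forecast of 2.0 kcal/mol for the gap by which the nitro-bearing carbon at substituted nitrogen path would lie below the other, both barriers taken in electronic energy above the separated molecules at ωB97M-V/def2-TZVP//B3LYP-D3(BJ)/def2-SVP in the gas phase, came out 5.1 kcal/mol too large.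

The next question concerns the two saddle points themselves. On the nitro-bearing carbon at substituted nitrogen path, the reacting atoms form a ring of five atoms at the transition state. The optimised structure there shows N7-C2 at 2.14 Å and N9-C1 at 2.07 Å at the transition state of the nitro-bearing carbon at substituted nitrogen path. The bond orders are of Wiberg's kind, in the IAO basis, at B3LYP-D3(BJ)/def2-SVP. On this same path, N7-C2 has made 30% of its change in bond order at the transition state of the nitro-bearing carbon at substituted nitrogen path, and N9-C1 has made 40% of its change in bond order.

Turning to the other path, the new bonds are N7-C1 and N9-C2. Its optimised structure shows N7-C1 at 2.07 Å and N9-C2 at 2.26 Å at the transition state of the nitro-bearing carbon at terminal nitrogen path. Here, N7-C1 has made 37% of its change in bond order, and N9-C2 has made 28% of its change in bond order. As to the position of these saddle points along the reaction coordinate, the transition state is early in both paths.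

The two products differ in which ring nitrogen is attached to the nitro-bearing carbon. The reaction energy in electronic energy between the separate, relaxed molecules of the two sides at ωB97M-V/def2-TZVP//B3LYP-D3(BJ)/def2-SVP in the gas phase on the nitro-bearing carbon at terminal nitrogen path, -34.9 kcal/mol, and that on the nitro-bearing carbon at substituted nitrogen path, -35.8 kcal/mol, are about the same. One more pair of barriers comes from the method that supplied the geometries. The barrier in electronic energy above the separated molecules at B3LYP-D3(BJ)/def2-SVP in the gas phase on the nitro-bearing carbon at terminal nitrogen path, 6.4 kcal/mol, is lower than that on the nitro-bearing carbon at substituted nitrogen path, 8.9 kcal/mol.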